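Start with what the drawing alone allows. The first partner, `C/[N+:7]([CH2-:9])=[CH:8]\C#N`, carries a formal positive charge on N7 and a formal negative charge on the methylene carbon C9. N7 bears a methyl group. The other carbon on N7 is C8, which holds one hydrogen and a cyano group. The second partner, `C[C:1]#[C:2]Br`, is an alkyne in which C1 bears a methyl group and C2 bears bromine. The product is `C[N:7]1[CH2:9][C:2](Br)=[C:1](C)[C@@H:8]1C#N`, a five-membered ring with nitrogen in it.

Comparing the two sides tells which bonds have to change. C8-C1 forms and C9-C2 forms, and these two new bonds close the ring. N7-C8 drops to a single bond, and C1-C2 drops to a double bond, which stays inside the ring with its methyl group and its bromine.

That is all the drawing says, and it leaves a sceptic with questions. Does the path pass through an intermediate? Where on it does the transition state stand? How high is the barrier? How far has each new bond come at a given point?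

A word on measures must come first, or no number means anything. Here bond orders are Wiberg bond orders in the IAO basis. For the energies, the level is B3LYP-D3(BJ)/def2-SVP in the gas phase and the energies are given in electronic energy, unless something else is named; a barrier is counted from the complex of the two partners.

On the course of the path, the path runs in one stage.

Now walk it from the reactant end, looking at the two carbon-carbon gaps that have to close and at the energy there. In the calculation, 3% into the stretch of the path in which the bonds change, the electronic energy at B3LYP-D3(BJ)/def2-SVP in the gas phase stands at 4.7 kcal/mol above the complex of the two partners; C8-C1 is 2.85 Å long (bond order 0.05), C9-C2 is 2.74 Å long (0.07).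

Where is the top of the climb? According to the computed path, the transition state lies at 25% of the stretch of the path in which the bonds change. By the bond orders, judged by how far the bond changes have come, the transition state is early.

How much does reaching it cost? The path's own saddle point has a barrier in electronic energy above the complex of the two partners at B3LYP-D3(BJ)/def2-SVP in the gas phase that comes to 7.2 kcal/mol. One method alone is thin evidence, and the same geometries re-evaluated yield a barrier in electronic energy above the complex of the two partners at ωB97M-V/def2-TZVP//B3LYP-D3(BJ)/def2-SVP in the gas phase that comes to 8.5 kcal/mol.

Beyond the saddle point, the thing to ask is where each new bond reaches its midpoint. For the bond at the carbon with the cyano group, C8-C1 is half changed at 57% of the stretch of the path in which the bonds change. For the bond at the methylene carbon, C9-C2 is half changed at 43% of that stretch.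

What remains to be checked is the product side. Look once more at the same two distances, at their bond orders, and at where the energy now stands relative to the complex. On that side of the path, 76% into the stretch of the path in which the bonds change, the electronic energy at B3LYP-D3(BJ)/def2-SVP in the gas phase stands at 31.5 kcal/mol below the complex of the two partners; C8-C1 is 2.03 Å long (bond order 0.67), C9-C2 is 1.60 Å long (0.93).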